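Notes to self, starting from the drawing, `C[C@@:7]1(C(F)F)[CH2:1][O:9][C:3]1=O>>C[C:7](C(F)F)=[C:3]=O.[CH2:1]=[O:9]`: a ring of four atoms, C7, C1, O9 and C3, with a methyl group and a difluoromethyl group both on C7. The step drawn here, read from left to right, is a [2+2] cycloreversion of a beta-lactone to a ketene and a carbonyl compound.

Going round the ring as drawn: C7 is a quaternary carbon and the one stereocentre of the molecule, and besides its two substituents it has ring bonds to C1 and to C3. C1 is a methylene, with two hydrogens and no other substituent, and it links C7 to the ring oxygen O9. C3 is the carbonyl carbon, with its oxygen outside the ring, and it stands between O9 and C7. O9 and C3 are the ester linkage of the lactone. The two fluorines stand on the carbon attached to C7, one bond out from the ring, and no reacting atom bears a halogen itself.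

Now the changes. C7-C1 breaks and O9-C3 breaks. These two ring bonds stand opposite each other, so the ring opens into two molecules. The other two ring bonds remain, and each rises to a double bond: C7-C3 and C1-O9. No pair of atoms becomes newly bonded, and the methyl and difluoromethyl groups stay attached to C7 unchanged.

What is new on the right: in `C[C:7](=[C:3]=O)C(F)F`, C3 has double bonds to both C7 and its oxygen, and C7, with its two substituents, is no longer a stereocentre; `[CH2:1]=[O:9]` is formaldehyde, made of C1 with its two hydrogens and a double bond to O9.

Both barriers count from the reactant at its lowest located minimum, at B3LYP-D3(BJ)/def2-SVP in the gas phase, with geometries and harmonic frequencies of that level; in this class one molecule passes through the saddle point. Zero-point energy is what a molecule's vibrations keep at absolute zero; a barrier takes in its change from starting point to saddle point. This reaction's barrier: 61.7 kcal/mol in electronic energy, 58.4 kcal/mol with zero-point energy; the correction is -3.3 kcal/mol. Four in five of 166 counted reactions of the class show a correction from -3.5 kcal/mol to -2.6 kcal/mol, median -3.0 kcal/mol. Among these reactions a correction of -3.0 kcal/mol brought the electronic barrier to the one with zero-point energy, within a margin of 0.5 kcal/mol, in at least four cases in five. Here: 61.7 kcal/mol less 3.0 kcal/mol leaves 58.7 kcal/mol, against 58.4 kcal/mol computed: 0.3 kcal/mol apart, inside the margin.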